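For the step `CC(C)(C)[C:8]#[N+:9][N-:1]C.CO[C:5]#[CH:3]>>CO[c:5]1[n:1](C)[n:9][c:8](C(C)(C)C)[cH:3]1`, how high is the barrier, and what does the transition state look like? The forecaster saw only the structures, the bonds that change, the level and the medium, with no number of the calculation in view. The step drawn here, read from left to right, is a 1,3-dipolar cycloaddition of a nitrile imine to an alkyne. Partner A is `C[N-:1][N+:9]#[C:8]C(C)(C)C`, which bears N1, C8 and N9, and partner B is `[CH:3]#[C:5]OC`, which bears C3 and C5. In partner A, C8 carries the tert-butyl group, N1 carries the methyl group, N9 bears the formal positive charge and N1 the formal negative charge. In partner B, C5 carries the methoxy group and C3 is the terminal carbon with its hydrogen. Both partners enter with a drawn triple bond, C8-N9 in partner A and C3-C5 in partner B. Two bonds form, C8-C3 and N1-C5, and the product `COc1cc(C(C)(C)C)nn1C` holds a ring of five atoms.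

The forecaster reasoned that C8 is the electrophilic end of the dipole and N1 its nucleophilic end. It reasoned that the methoxy group on C5 pushes electron density to C3, which would make C3 the nucleophilic carbon and C5 the electrophilic one. The forecaster concluded that both new bonds pair a nucleophile with an electrophile, so the barrier should be low. The forecaster argued that this dipole is reactive and has a small gap to an alkyne with a donor on it. It reasoned that C8-C3 unites the two most polarized termini and should be the shorter forming bond at the saddle point, with N1-C5 the longer one. The forecaster pictured long forming bonds and a geometry still close to the two separate partners, so the transition state should lie early.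

The first question is what the saddle point looks like. The calculation locates it with a single imaginary frequency of 348i cm-1. C8-C3 makes up 57% of the stretching of the two forming bonds in the imaginary mode, and N1-C5 makes up 43% of the stretching of the two forming bonds in the imaginary mode. Along the path the bonds change in one stage. The optimised structure has C8-C3 at 2.38 Å at the transition state. The forecast of 2.20 Å for C8-C3 proved 0.18 Å too short. On the nitrogen side stands N1-C5 at 2.46 Å, and the forecast of 2.60 Å for N1-C5 proved 0.14 Å too long, which counts as a hit. The product end of the path brings C8-C3 at 1.42 Å at the product end of the path and N1-C5 at 1.36 Å.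

The next question is how far the bonds have come. For this purpose, by bond order is meant the Wiberg bond order in the IAO basis, by charge the IAO charge, at B3LYP-D3(BJ)/def2-SVP. The two new contacts carry a bond order of 0.20 for C8-C3 at the transition state and a bond order of 0.16 for N1-C5. Inside the partners the computed structure shows a bond order of 1.41 for N9-N1, a bond order of 2.12 for C8-N9 and a bond order of 2.54 for C3-C5. C8-C3 has covered 15% of the way to its product bond order, and N1-C5 has covered 13% of the way to its product bond order. The two forming bonds have made 14% of their change in bond order on average, with a synchronicity of 0.91 at the transition state. As for the place of the saddle point on the path, the blind forecast that the transition state would be early holds: the saddle point is early.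

Which way does charge move between the partners? Among the frontier orbitals, the gap from the HOMO of partner A to the LUMO of partner B at B3LYP-D3(BJ)/def2-SVP, 7.0 eV, is larger than the gap from the HOMO of partner B to the LUMO of partner A at B3LYP-D3(BJ)/def2-SVP, 6.3 eV. Partner A has given up 0.04 e of charge at the transition state, and partner B has taken up 0.04 e of charge at the transition state.

What remains is the energy. Here, unless something else is named, barriers are counted from the complex of the two partners and given in electronic energy, in the gas phase, at PBE0-D3(BJ)/def2-TZVP//B3LYP-D3(BJ)/def2-SVP. The step as a whole comes with a reaction energy of -118.4 kcal/mol between the minima at the two ends of the path, in electronic energy at PBE0-D3(BJ)/def2-TZVP//B3LYP-D3(BJ)/def2-SVP in the gas phase. Level after level on the same structures (the saddle point and the minima on both sides, from B3LYP-D3(BJ)/def2-SVP), the barrier in electronic energy above the complex of the two partners in the gas phase reads 9.3 kcal/mol at B3LYP-D3(BJ)/def2-SVP, 10.7 kcal/mol at M06-2X/6-31G(d), 8.7 kcal/mol at PBE0-D3(BJ)/def2-SVP, 12.9 kcal/mol at ωB97X-D/def2-TZVP and 9.8 kcal/mol at PBE0-D3(BJ)/def2-TZVP. The blind forecast of 12.0 kcal/mol for the barrier in electronic energy above the complex of the two partners at PBE0-D3(BJ)/def2-TZVP//B3LYP-D3(BJ)/def2-SVP in the gas phase proved 2.2 kcal/mol too high.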